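Question: for the ring opening `[H]/N=C\[C@H:2]1[C-:7](C)[N+:8]1=[CH2:3]>>[H]/N=C\[CH:2]=[C:7](/C)[N:8]=[CH2:3]`, how does the computed barrier move when the level of theory changes while the geometries stay the same?

The bonds change in a ring of three atoms, C2, C7 and N8, and these same three reacting atoms form the ring at the saddle point. In the reactant `[H]/N=C\[C@H:2]1[C-:7](C)[N+:8]1=[CH2:3]` C2 carries the imine side chain, C7 carries a methyl group and a formal negative charge, and N8 carries a formal positive charge and a double bond to the methylene carbon C3. The product `[H]/N=C\[CH:2]=[C:7](/C)[N:8]=[CH2:3]` is an open chain with no formal charges. Reading one drawing against the other, C2-N8 breaks. C7-C2 rises to a double bond. The double bond between N8 and the methylene carbon is drawn the same on both sides. The whole change takes place in the same step.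

The saddle point and the minima on both sides of it were optimised at B3LYP-D3(BJ)/def2-SVP in the gas phase, and each other level is a single point on those structures. Two things are open. How high is the climb to the saddle point? By how much does that number move from one level to the next?

A convention is needed before any energy: what follows is electronic energy at B3LYP-D3(BJ)/def2-SVP in the gas phase wherever nothing else is named, with each barrier counted from the minimum at the reactant end of the path.

The shifts come first, beginning with the level that keeps the basis set of the optimisation. Set against B3LYP-D3(BJ)/def2-SVP, B3LYP/def2-SVP//B3LYP-D3(BJ)/def2-SVP moves the barrier, counted from the minimum at the reactant end of the path, by 0.5 kcal/mol, which counts as about the same, both in electronic energy in the gas phase. Next comes the first of the two levels with the other basis set. Set against B3LYP-D3(BJ)/def2-SVP, M06-2X/def2-TZVP//B3LYP-D3(BJ)/def2-SVP raises the barrier, counted from the minimum at the reactant end of the path, by 2.2 kcal/mol, both in electronic energy in the gas phase. Then the remaining level. Set against B3LYP-D3(BJ)/def2-SVP, ωB97M-V/def2-TZVP//B3LYP-D3(BJ)/def2-SVP moves the barrier, counted from the minimum at the reactant end of the path, by 0.7 kcal/mol, which counts as about the same, both in electronic energy in the gas phase.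

Now the barriers themselves, in the same order of levels. For the opening of C2-N8, on the geometries optimised at B3LYP-D3(BJ)/def2-SVP, the saddle point's and those of the minima on both sides, the barrier in electronic energy above the minimum at the reactant end of the path in the gas phase comes to 8.5 kcal/mol at B3LYP-D3(BJ)/def2-SVP, 8.0 kcal/mol at B3LYP/def2-SVP, 10.8 kcal/mol at M06-2X/def2-TZVP and 9.3 kcal/mol at ωB97M-V/def2-TZVP.

What does the step give back once the ring is open? At the level of the optimisation the calculation finds a reaction energy in electronic energy between the minima at the two ends of the path at B3LYP-D3(BJ)/def2-SVP in the gas phase that comes to -54.8 kcal/mol. The single points on the two end minima yield a reaction energy in electronic energy between the minima at the two ends of the path at B3LYP/def2-SVP//B3LYP-D3(BJ)/def2-SVP in the gas phase that comes to -54.3 kcal/mol. After it stands a reaction energy in electronic energy between the minima at the two ends of the path at M06-2X/def2-TZVP//B3LYP-D3(BJ)/def2-SVP in the gas phase that comes to -55.3 kcal/mol. The series closes with a reaction energy in electronic energy between the minima at the two ends of the path at ωB97M-V/def2-TZVP//B3LYP-D3(BJ)/def2-SVP in the gas phase that comes to -59.2 kcal/mol.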